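Look first at the bonds that change in this copper step: `CN1C(=O)CC[C@H](Cc2cc[c:2]([Br:6])cc2)C1=O.[Cu:3]<-1([N:5]2CCCC2=[O:1])<-[NH](C)CC[NH:4]1C>>[Cu:3]<-1([N:5]2C(=[O:1])CCC2)(<-[NH](C)CC[NH:4]1C)([c:2]1ccc(cc1)C[C@@H]1C(=O)N(C)C(CC1)=O)[Br:6]`. As drawn, Cu3-C2 and Cu3-Br6 form while C2-Br6 breaks. The step is an oxidative addition of an aryl halide to a neutral copper complex. The ligands on Cu3 at the start include dimethylethylenediamine and a deprotonated pyrrolidinone; N5 is the atom of the five-membered ring that sits on Cu3, and both nitrogens of the diamine sit there as well. H4 is on a diamine nitrogen, and O1 is the carbonyl oxygen of the lactam. The origin of both geometries and energies is OrbMol v2, which is a neural network potential. At the start the two drawn molecules make up a single complex, and at the start the aryl halide lies beside the complex and is not bound to Cu3, so the barrier holds its whole approach. That partner is an aryl bromide with Br6 on C2, and a methylene group at the para carbon leads to a six-membered imide ring.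

The forecaster had the drawing, the kind of step, the method and a note on the starting form, and no number. The forecaster took the starting copper for an electron-rich centre, with the anionic amidate pushing density onto Cu3 and helping it attack the carbon-bromine bond. It judged that reaching trivalent copper was still costly, because a filled shell resists giving up electrons. It reasoned that the ring offered little help, with only a weak alkyl donor para to C2 and the imide too far off to activate it, and that bromide, a poorer leaving group than iodide, pushed the barrier up further. The forecaster judged that the open ortho positions added little crowding, and it reasoned that nothing around the complex stood ready to stabilise the polarised saddle point. It expected the crowded trivalent product, its new Cu3-C2 and Cu3-Br6 bonds only partly repaying the lost C2-Br6 bond, to lie clearly uphill. It reasoned that an uphill step pointed to a late saddle point, with Cu3-C2 almost formed and C2-Br6 stretched.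

Now the calculation itself. OrbMol v2 imitates ωB97M-V/def2-TZVPD; a small network taught at this level on like steps corrected its electronic energies. All three points were computed with paired spins, as a singlet. Gas-phase electronic energy is meant, measured from the starting form, except where stated. The step costs a climb of 20.7 kcal/mol in electronic energy to the saddle point. The barrier counts from a single conformer and arrangement of the partners, and a lower one is not ruled out. The guess of 29.0 kcal/mol for the barrier in electronic energy ended up 8.3 kcal/mol too high. The second minimum sits 11.0 kcal/mol above the first in electronic energy. That leaves 9.7 kcal/mol in electronic energy for the reverse step. For end minus start in electronic energy the guess came to 12.0 kcal/mol, 1.0 kcal/mol too high. The electronic energies hold no zero-point energy. The same top carries a barrier of 20.5 kcal/mol in free energy (298 K, one atmosphere, low modes treated after Grimme). The correction enters the electronic energy only, and the thermal terms are the potential's own. In free energy at 298 K, end minus start is 10.8 kcal/mol.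

For the shape of the step, follow the bond that breaks. C2-Br6 goes from 1.90 Å at the outset to 2.28 Å at the top and to 3.09 Å at the finish. For C2-Br6 at the saddle the forecast stood at 2.15 Å, 0.13 Å too short. Now turn to the bonds that form. At the top Cu3-C2 is 2.01 Å, at the finish 1.90 Å. On Cu3-C2 in the transition structure the forecaster offered 1.97 Å, which is 0.04 Å too short. Cu3-Br6 is 2.35 Å at the top and 2.36 Å at the finish. Around the metal, the other atoms move as well. The angle C2-Cu3-Br6 goes from 62° at the top to 92° at the finish, and the angle N5-Cu3-C2 passes from 93° at the top to 81° at the finish. Cu3-N5 runs from 1.98 Å at the top to 1.89 Å at the finish. Last, one contact between the ligands deserves your eye: at the top the contact H4···O1 measures 1.8 Å; it is 4.5 Å at the outset and 2.0 Å at the finish. One nitrogen of the chelating ligand is held only loosely by copper once this step has ended.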